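I start with the left side of the drawing: `FC(F)[CH2:8][OH:1]` and `CCCC[C:5](C)=[O:2]`. In the first molecule, C8 carries O1, H8, a further hydrogen and a difluoromethyl group. The two fluorines are on the carbon next to C8. O1 is a hydroxyl oxygen, and H1 is bonded to it. In the second molecule, C5 carries O2 as a carbonyl oxygen, a methyl group and a butyl chain. Neither C5 nor O2 has a hydrogen. Now I take both sides at once: `FC(F)[CH2:8][OH:1].CCCC[C:5](C)=[O:2]>>FC(F)[CH:8]=[O:1].CCCC[C@H:5](C)[OH:2]`. As drawn, from left to right, this step is an uncatalysed transfer of two hydrogens from an alcohol to a carbonyl group.

I read the changes off the labels. H8 goes from C8 to C5. H1 goes from O1 to O2. Both named hydrogens start on the first molecule and end on the second. Two bonds form: H8-C5 and H1-O2. Two bonds break: H8-C8 and O1-H1. C8-O1 rises to a double bond. C5-O2 drops to a single bond. On the right, C8 is an aldehyde carbon that still bears the difluoromethyl group. C5 now carries the former H8, O2, the methyl group and the butyl chain. Those are four different groups, so C5 is a stereocentre as drawn.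

Two things are open for me: where the transition state lies, and how the two new bonds keep time with each other. I fix the terms now. Energies are given in electronic energy at B3LYP-D3(BJ)/def2-SVP in the gas phase and a barrier is counted from the complex of the two partners, unless something else is named. Bond orders are Wiberg bond orders in the IAO basis and charges are IAO charges.

I follow the path from the reactant end. I look at the four bonds that H8 and H1 touch. 4% into the stretch of the path in which the bonds change, the electronic energy at B3LYP-D3(BJ)/def2-SVP in the gas phase stands at 15.3 kcal/mol above the complex of the two partners; H8-C5 is 1.81 Å long (bond order 0.06), H1-O2 is 1.54 Å long (0.14), H8-C8 is 1.10 Å long (0.87), O1-H1 is 0.98 Å long (0.73).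

Where on the path does the transition state lie? The transition state lies at 37% of the stretch of the path in which the bonds change. How high does it stand? The calculation gives a 35.7 kcal/mol barrier in electronic energy above the complex of the two partners at B3LYP-D3(BJ)/def2-SVP in the gas phase. It also returns a 41.9 kcal/mol barrier in electronic energy above the complex of the two partners at ωB97M-V/def2-TZVP//B3LYP-D3(BJ)/def2-SVP in the gas phase.

Do H1-O2 and H8-C5 change together or one after the other? Along the path H1-O2 and H8-C5 change together. In the calculation, along the path the bonds change in one stage.

I go back to the same four bonds: H8-C5, H1-O2, H8-C8 and O1-H1. 98% into the stretch of the path in which the bonds change, the electronic energy at B3LYP-D3(BJ)/def2-SVP in the gas phase stands at 23.3 kcal/mol above the complex of the two partners; H8-C5 is 1.11 Å long (bond order 0.86), H1-O2 is 0.97 Å long (0.81), H8-C8 is 1.86 Å long (0.07), O1-H1 is 1.83 Å long (0.06).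

The point at 98% of that stretch is not the path's end: its energy stands 4.5 kcal/mol above the minimum at the product end of the path. The calculation finds an 18.8 kcal/mol reaction energy in electronic energy between the minima at the two ends of the path at B3LYP-D3(BJ)/def2-SVP in the gas phase.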